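`O=C1CC[N+:1](=[CH2:3])[N-:2]1.CC(=O)N(C)[CH:8]=[CH2:6]>>CC(=O)N(C)[C@@H:8]1[CH2:3][N:1]2CCC(=O)[N:2]2[CH2:6]1`

`O=C1CC[N+:1](=[CH2:3])[N-:2]1.CCC[CH:8]=[CH2:6]>>CCC[C@H:8]1[CH2:3][N:1]2CCC(=O)[N:2]2[CH2:6]1`

As drawn, from left to right, either reaction is a 1,3-dipolar cycloaddition of an azomethine imine to an alkene.

Both reactions start from the same dipole, a five-membered ring of N1, N2, a carbonyl carbon and two methylene carbons. N1 carries the formal positive charge and a double bond to the exocyclic methylene carbon C3; N2 carries the formal negative charge and is bonded to the carbonyl carbon. The partner in each case is a monosubstituted alkene, with a double bond between C8, which bears the varied group, and the unsubstituted methylene end C6. Two bonds form: C3-C8 joins the exocyclic carbon of the dipole to the substituted alkene carbon, and N2-C6 joins the negatively charged nitrogen to the methylene end. C3-N1 drops to a single bond and C8-C6 drops to a single bond, and the formal charges on N1 and N2 are gone in the products. The varied group stands directly on C8, an atom that takes part in a new bond. In the acetyl(methyl)amino member it is attached through a nitrogen that also bears a methyl group and an acetyl group; in the propyl member it is an unbranched propyl group. Each product has two five-membered rings sharing N1 and N2: the ring of the dipole and a new ring of N1, C3, C8, C6 and N2, with the varied group on C8.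

A gap is called only where it is larger than 1.0 kcal/mol; for either member a barrier is the height above the separated molecules; all barriers here are electronic energies from one level, B3LYP-D3(BJ)/def2-SVP; both media use one set of geometries, optimised in the gas phase. The members are compared by their endo transition states, and the exo ones are left out.

The barriers in the gas phase are 9.9 kcal/mol for the acetyl(methyl)amino member and 7.2 kcal/mol for the propyl member; between the two lies a gap of 2.7 kcal/mol, the propyl member being the lower.

The acetyl(methyl)amino member comes to a barrier of 12.4 kcal/mol in a conductor-like polarizable continuum model of toluene, the propyl member to one of 9.4 kcal/mol: the propyl member has the lower barrier, by 3.0 kcal/mol.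

Set against the gas phase, the conductor-like model of toluene moves the acetyl(methyl)amino member's barrier by +2.5 kcal/mol and the propyl member's by +2.2 kcal/mol; with its sign, as the propyl member's barrier less the acetyl(methyl)amino member's, the gap reads -2.7 kcal/mol and then -3.0 kcal/mol: a move of 0.3 kcal/mol.

With 94 pairs of 113 reactions of this class counted, the sizes of the moves have these medians: 2.1 kcal/mol for a barrier, 0.4 kcal/mol for a gap; for eight of ten gaps the move is 0.7 kcal/mol or less; where the gap is called in the gas phase, in 63 pairs, the order holds in the conductor-like model of toluene in 63, turns in none and is too close to call in none; the class's count takes in this pair too.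

Should a further pair of this class come up, carry the gap over from the gas phase to the conductor-like model of toluene unchanged and allow 0.7 kcal/mol, which covers eight cases of ten; a barrier by itself moves by 2.1 kcal/mol in the median, at least twice as far as a gap (0.4 kcal/mol); the 0.7 kcal/mol comes from the spread of the gaps' moves and says nothing of the error of the continuum model.

For this pair the gap's move is 0.3 kcal/mol: within the 0.7 kcal/mol that covers eight cases of ten; and the order stands: the lower barrier is the propyl member's in the gas phase and in the conductor-like model of toluene.

How often such an estimate holds was counted on some computed cases of the class; for further cases it may hold less often.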